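`COC(=O)C[C:3]#[N+:9][S-:8].CNC(=O)[CH:1]=[CH2:4]`

C3-C4, S8-C1, C3-N9 and C4-C1: those are the four bonds to watch in this reaction, `COC(=O)C[C:3]#[N+:9][S-:8].CNC(=O)[CH:1]=[CH2:4]>>CNC(=O)[C@H:1]1[S:8][N:9]=[C:3](CC(=O)OC)[CH2:4]1`. The step drawn here, read from left to right, is a 1,3-dipolar cycloaddition of a nitrile sulfide to an alkene.

Take the two molecules in turn. What is `COC(=O)C[C:3]#[N+:9][S-:8]`? It holds a chain of three atoms, C3, N9 and S8, with a triple bond between C3 and N9, a formal plus charge on N9 and a formal minus charge on S8. C3 carries a methylene group, and that methylene carries a methyl ester group. And what is `[CH2:4]=[CH:1]C(=O)NC`? It is a terminal alkene. C4 is its methylene end, and C1 bears one hydrogen and the carbonyl carbon of a methylamide group.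

Now, which atom meets which? You can read that from the labels: C3 bonds to C4, and S8 bonds to C1. So C3-C4 forms and S8-C1 forms, and those are the two new bonds of the step. Does anything break outright? Nothing does. C4-C1 drops to a single bond, and between C3 and N9 the drawn triple bond becomes a double bond. The formal charges on N9 and S8 are gone from the drawing.

What is new in the product, `CNC(=O)[C@@H:1]1[CH2:4][C:3](CC(=O)OC)=[N:9][S:8]1`? It has a five-membered ring of C1, S8, N9, C3 and C4. C1 now bears S8, C4, its hydrogen and the amide group, and it is drawn with a defined configuration. C3 keeps its side chain with the ester and now bears C4, and C4 is a ring methylene.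

On geometries from B3LYP-D3(BJ)/def2-SVP throughout: electronic energies in the gas phase, with barriers from the complex of the two partners. The two molecules first bind to a complex that lies 17.8 kcal/mol below them at B3LYP-D3(BJ)/def2-SVP; the saddle point lies above that complex and 2.6 kcal/mol below the separated molecules: hence the barriers here count from the complex. The depth of the complex is no sharp number here: in a double-zeta basis close partners borrow each other's basis functions, and that lowers both the complex and the transition state by a few kcal/mol against the separated molecules. +3.4 kcal/mol: by so much this step's barrier moves from B3LYP-D3(BJ)/def2-SVP, 15.2 kcal/mol, to ωB97M-V/def2-TZVP, 18.6 kcal/mol. The 667 steps of its class computed alike show +2.8 kcal/mol in the median for that change, eight of ten between +1.7 kcal/mol and +4.0 kcal/mol: this step lies inside that span. A next step of this class computed alike: its barrier at B3LYP-D3(BJ)/def2-SVP plus the class's median, give or take 1.2 kcal/mol, is what to expect at ωB97M-V/def2-TZVP: it held in eight of ten or more of these steps. This step's own sum, 18.0 kcal/mol, misses its barrier at ωB97M-V/def2-TZVP by 0.6 kcal/mol: within the allowance; with nothing added the two barriers lie 3.4 kcal/mol apart; this step is one of the 667 steps counted.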